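A: The step as drawn: `N(C(c1sccc1[C:9]#[CH:2])=O)[C@H]1[C@@H]([C@@H](O)[C@H](O)[C@H](O1)CO)O.c1c(ccc(c1)F)C[N:3]=[N+:7]=[N-:5]>>Fc1ccc(C[n:3]2[c:9]([cH:2][n:5][n:7]2)-c2ccsc2C(N[C@H]2[C@H](O)[C@@H](O)[C@@H]([C@H](O2)CO)O)=O)cc1`. C2 carries only a hydrogen. C9 sits on the thiophene ring, on the carbon next to the one bearing the amide group, and the amide nitrogen bears the sugar ring. N3 carries the methylene of the fluorobenzyl group, N7 is the central azide nitrogen, and N5 is the terminal one, with no substituent.

B: And the bonds?

A: C2-N5 forms, and C9-N3 forms. The drawing shows a cycloaddition of an azide to a terminal alkyne that gives the 1,5-triazole.

B: What would one expect from the structures?

A: The forecaster saw the structures, the changing bonds, the method and what was asked, but no number. The forecaster reasoned that both partners would have to distort, the azide bending and the alkyne bending at both carbons. The forecaster thought the thienyl ring and the amide group would lower the barrier slightly. It judged this orientation slightly costlier, because the benzyl-bearing nitrogen would face the aryl-bearing carbon beside the amide group. The forecaster thought sugar hydroxyl groups, the amide hydrogen or stacked rings might bind the partners in contacts that would be partly lost at the transition state.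

B: And the two new bonds at the transition state?

A: The forecaster expected C2 and N5 to come close, with both atoms unencumbered. It reasoned that substituents on both C9 and N3 would keep C9-N3 the longer bond.

B: What does the optimised structure have?

A: The saddle point shows C2-N5 of length 2.12 Å and C9-N3 at 2.16 Å in the transition structure. The guess of 2.05 Å for C2-N5 lay 0.07 Å too short. On the other forming bond, the guess of 2.25 Å for C9-N3 turned out 0.09 Å too long.

B: And in the triazole?

A: There the computation yields C2-N5 at 1.36 Å at the product end of the path and C9-N3 at 1.36 Å at the path's product end.

B: How far have the bonds changed at the saddle point?

A: Here, GFN2-xTB gave charges and Wiberg bond orders. The new bonds show a bond order of 0.30 for C2-N5 in the transition structure and a bond order of 0.23 for C9-N3. The alkyne bond shows a bond order of 2.51 for C2-C9. In the azide we find a bond order of 1.50 for N3-N7 and a bond order of 2.02 for N7-N5.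

B: Which partner gives electrons?

A: The substrate has given up electron density at the saddle point, and the fluorobenzyl azide has taken up electron density at the transition state.

B: How large is the barrier?

A: The neural network potential OrbMol v2 produced both energies and geometries. The potential imitates ωB97M-V with def2-TZVPD. A small network trained on similar steps at the potential's target DFT level corrected geometries and energies alike. Now the energies: gas-phase electronic energy is meant, measured from the complex of the two partners. The climb comes out as an activation barrier of 21.5 kcal/mol. The blind guess of 23.0 kcal/mol for the barrier proved 1.5 kcal/mol too high. The barrier is counted from one conformer and arrangement of the partners, and a lower one may exist.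

B: And the product side?

A: Here this step has an energy of reaction of -72.2 kcal/mol, from start to end of the path.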